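`C/[C:7](=[CH:5]/[C:4](c1ccco1)=[O:6])[O:8][CH:3]=O>>C[C:7](/[CH:5]=[C:4](/c1ccco1)[O:6][CH:3]=O)=[O:8]`

`C/[C:7](=[CH:5]/[C:4](c1c(F)c(F)c(F)c(F)c1F)=[O:6])[O:8][CH:3]=O>>C[C:7](/[CH:5]=[C:4](/c1c(F)c(F)c(F)c(F)c1F)[O:6][CH:3]=O)=[O:8]`

The two reactions drawn here belong to one class: read from left to right, each is a 1,5-shift of an acyl group between the two oxygens of an enol ester of a 1,3-dicarbonyl compound.

What stays the same in both reactions is the five-atom chain O8, C7, C5, C4, O6 and the formyl group attached to it. C7 bears a methyl group and is double-bonded to C5, which carries one hydrogen. O8 stands on C7 and holds the formyl carbon C3. C4 is a ketone carbon, double-bonded to O6. Each reactant is therefore a formate ester of an enol, with the ester oxygen O8 at one end of the chain and the carbonyl oxygen O6 at the other. O6-C3 forms and O8-C3 breaks, while C3 keeps its hydrogen and its own oxygen. Along the chain, C7-O8 rises to a double bond, O6-C4 drops to a single bond, C4-C5 rises to a double bond and C5-C7 drops to a single bond.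

The one group that differs stands on C4. In the 2-furyl member it is a five-membered furan ring, joined through the ring carbon next to the ring oxygen. In the pentafluorophenyl member it is a six-membered benzene ring with fluorine on each of the five remaining carbons. C4 stands outside the bonds that form or break and lies next to O6, the atom that gains the bond to C3. Each product is a methyl ketone at C7 and a formate ester on O6, with the group still on C4.

The zero of both barriers is the reactant at its lowest located minimum; two barriers that lie 1.0 kcal/mol or less apart count as too close to call; the geometries come from B3LYP-D3(BJ)/def2-SVP for both levels; the numbers compared are electronic energies in the gas phase.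

The 2-furyl member comes to a barrier of 10.8 kcal/mol at B3LYP-D3(BJ)/def2-SVP, the pentafluorophenyl member to one of 11.5 kcal/mol; at 0.7 kcal/mol apart the two are too close to call.

For the 2-furyl member the barrier at B3LYP-D3(BJ)/def2-TZVP is 10.4 kcal/mol, for the pentafluorophenyl member it is 11.5 kcal/mol: the two lie 1.1 kcal/mol apart, and the 2-furyl member has the lower barrier.

The change from B3LYP-D3(BJ)/def2-SVP to B3LYP-D3(BJ)/def2-TZVP moves the 2-furyl member's barrier by -0.4 kcal/mol and the pentafluorophenyl member's by 0.0 kcal/mol; the gap, the pentafluorophenyl member's barrier less the 2-furyl member's, goes from +0.7 kcal/mol to +1.1 kcal/mol: a move of 0.4 kcal/mol.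

Over 311 counted pairs, made of 235 reactions of this class, by size, the median move is 0.3 kcal/mol for a barrier and 0.3 kcal/mol for a gap, and eight gaps of ten move by 0.7 kcal/mol or less; where the gap is called at B3LYP-D3(BJ)/def2-SVP, in 175 pairs, the order holds at B3LYP-D3(BJ)/def2-TZVP in 144, turns in none and is too close to call in 31; this pair is one of those counted.

Where a further pair of the class comes in, carry the gap over from B3LYP-D3(BJ)/def2-SVP to B3LYP-D3(BJ)/def2-TZVP unchanged and allow 0.7 kcal/mol, which covers eight cases of ten; a barrier's own median move, 0.3 kcal/mol, does not exceed a gap's 0.3 kcal/mol; none of these numbers says how accurate either level is.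

Worked on this pair: a move of 0.4 kcal/mol, within the allowance of 0.7 kcal/mol; at B3LYP-D3(BJ)/def2-SVP the two are too close to call; at B3LYP-D3(BJ)/def2-TZVP the 2-furyl member has the lower barrier.

How often such an estimate holds was counted on some computed cases of the class; for further cases it may hold less often.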